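I start from the drawing: `C[N+:6](=[CH2:7])[CH-:2][C:9](Br)=[C:8](C)[CH3:3]>>C[N:6]([CH3:7])/[CH:2]=[C:9](/Br)[C:8](C)=[CH2:3]`. C7 is a methylene end on N6, and N6 also carries a methyl group and C2. N6 bears the formal positive charge. C2 holds one hydrogen and the formal negative charge. C9 carries the bromine. C8 carries two methyl groups, and one of them is C3, with H3 on it. I count along the chain: C3, C8, C9, C2, N6, C7. That makes six atoms.

The step drawn here, read from left to right, is a [1,6] shift of hydrogen from a methyl group, cis to the dipole on the far carbon of the vinyl group, to the methylene end of a vinyl azomethine ylide, giving an N-methyl-1-aminodiene.

I fix the bonds now. H3-C3 breaks and H3-C7 forms. In the skeleton, C3-C8 rises to a double bond and C9-C2 rises to a double bond. C8-C9 drops to a single bond and N6-C7 drops to a single bond. The product drawing has no formal charges.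

Two questions are open. How far has each bond to H3 come at the saddle point? What charge does H3 carry across?

I go to the saddle point. It has a single imaginary frequency of 938i cm-1. The optimised structure has lengths of 1.51 Å for H3-C7 and 1.29 Å for H3-C3 at the transition state. I need the bonding next. The bond orders are of Wiberg's kind, in the IAO basis and the charges are IAO charges, at B3LYP-D3(BJ)/def2-SVP. The saddle point shows an H3-C7 bond order of 0.36 at the transition state and an H3-C3 bond order of 0.57. I convert those into progress. In the calculation, H3-C7 stands at 37% of its change in bond order. Likewise, H3-C3 stands at 38% of its change in bond order. Which of the two has come further? H3-C3 and H3-C7 are about equally far along at the transition state.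

Where does this point lie between the two ends? This is an early transition state. What does the path look like? The path runs in one stage.

Now the charge question. I compare H3 with a charge of 0.13 e at the reactant end of the path with H3 with a charge of 0.13 e at the transition state. What about the carbon it leaves? I set C3 with a charge of -0.38 e at the reactant end of the path beside C3 with a charge of -0.37 e at the transition state. What about the carbon it reaches? I set C7 with a charge of -0.33 e at the reactant end of the path beside C7 with a charge of -0.30 e at the transition state.

The height comes next. Unless something else is named, an energy here is a free energy (low modes after Grimme, 1 atm) at PBE0-D3(BJ)/def2-TZVP on geometries from B3LYP-D3(BJ)/def2-SVP in the gas phase and a barrier is counted from the minimum at the reactant end of the path. The calculation gives a barrier that comes to 4.5 kcal/mol above the minimum at the reactant end of the path, in free energy (low modes after Grimme, 1 atm) at PBE0-D3(BJ)/def2-TZVP//B3LYP-D3(BJ)/def2-SVP in the gas phase. Where does the step end? I close it with a reaction energy of -17.9 kcal/mol between the minima at the two ends of the path, in free energy (low modes after Grimme, 1 atm) at PBE0-D3(BJ)/def2-TZVP//B3LYP-D3(BJ)/def2-SVP in the gas phase.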